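Question: In the reaction `C[Si](C)(C)[N:9]=[N+:7]=[N-:2].CN(C)[CH:8]=[CH2:6]>>CN(C)[C@H:8]1[N:2]=[N:7][N:9]([Si](C)(C)C)[CH2:6]1`, is it the central nitrogen of the azide group whose charge changes most toward the negative on the way to the transition state?

Answer: As drawn, a trimethylsilyl azide meets an alkene that bears a dimethylamino group, and a ring of five atoms closes. Two bonds form, N9-C6 and N2-C8, and none breaks. In the naming used below, partner A is `C[Si](C)(C)[N:9]=[N+:7]=[N-:2]`, which bears N2, N7 and N9, and partner B is `[CH2:6]=[CH:8]N(C)C`, which bears C6 and C8. In the calculation, at the reactant end of the path the two partners lie side by side in one complex.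

In e, and in the order reactant end of the path, transition state, product end, the labelled atoms bear these IAO charges, at B3LYP-D3(BJ)/def2-SVP: N9 -0.52, -0.43, -0.37; N7 0.35, 0.16, -0.03; N2 -0.25, -0.26, -0.24; C6 -0.43, -0.28, -0.18; C8 -0.02, -0.04, 0.06.

N7 is the middle nitrogen of the azide group, drawn with a formal positive charge between N9 and N2, and among the labelled atoms N7 has become more negative by 0.19 e on the way to the transition state, more than any other. C6 is the unsubstituted methylene end of the alkene, the carbon that bonds to the nitrogen bearing the silyl group, and among the labelled atoms C6 has become more positive by 0.15 e on the way to the transition state, more than any other. For the alkene with its dimethylamino group as a whole molecule, partner B as a whole bears a net charge of +0.15 e at the transition state: it has given up that much negative charge to the other partner.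

Once more in the order reactant end of the path, transition state, product end, the bonds that change have these Wiberg orders (IAO basis, at B3LYP-D3(BJ)/def2-SVP): N9-C6 0.00, 0.42, 0.98; N2-C8 0.00, 0.34, 0.94; N9-N7 1.59, 1.41, 1.17; C6-C8 1.78, 1.43, 0.98; N7-N2 2.26, 2.03, 1.79.

Over the bonds that form or break (N9-C6 and N2-C8), and not over those that only change their order, the synchronicity at the transition state comes to 0.92; at 1 all of them would have gone through the same share of their change in bond order.

Added up over the changing bonds that end at one atom, the Wiberg orders at the reactant end of the path, at the transition state and at the product end come to: N7 (N9-N7 and N7-N2): 3.85, 3.44, 2.96, at the transition state neither lowest nor highest by as much as 0.10; C6 (N9-C6 and C6-C8): 1.78, 1.85, 1.96, at the transition state neither lowest nor highest by as much as 0.10.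

For the closure of the ring between the azide group and the alkene the calculation gives a barrier of 26.9 kcal/mol in electronic energy above the separated molecules at ωB97M-V/def2-TZVP//B3LYP-D3(BJ)/def2-SVP in the gas phase.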